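The forecaster could see the structures, the bonds that change, the level and the medium. It could see no number of the calculation. I start from the same drawing: `c12ccc(cc1nc([nH]2)S[C@H:7]1c2c(OC(C)(C)[C@@H:9]1[O:8][C:2](=[O:4])C)ccc(C#N)c2)Cl>>[O:8]=[C:2]([OH:4])C.c12ccc(C#N)cc2[C:7](=[CH:9]C(C)(O1)C)Sc1nc2cc(ccc2[nH]1)Cl`

The drawing shows a loss of acetic acid from an acetate.

I go through the labels. O4 is the carbonyl oxygen of the acetate, and O8 links the acetate to C9. H7 sits on C7, and C7 also bears the sulfur. One bond forms: O4-H7. Two break: O8-C9 and C7-H7. In the products C2-O4 is a single bond, C2-O8 is a double bond, and C9-C7 is a double bond. That fixes the drawing.

Now the forecaster's reasoning. The forecaster reasoned that charge separation at the saddle point would have to be borne in the gas phase, with no help from a catalyst. It reasoned that the new double bond would be conjugated with the arene and the sulfur, and that this gain should lower the barrier. It judged H7 to be more acidic than a plain alkyl hydrogen. The ring oxygen should withdraw from C9 and disfavour cation-like character there. The cyano-substituted arene should reduce stabilisation further. The forecaster concluded that these effects would roughly cancel. It assumed that the entropy loss would be small, and it guessed a value for the barrier from that balance. It expected the cleavage of O8-C9 to be ahead of the proton transfer. It expected H7 to stand between C7 and O4, slightly closer to O4.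

I leave the forecast and turn to the calculation.

Both energies and geometries rest on a neural network potential, OrbMol v2. The potential imitates ωB97M-V with def2-TZVPD. A small network trained on related steps at the potential's target DFT level corrected each electronic energy.

The scale is gas-phase free energy (Grimme's treatment of low modes, 1 atm and 298 K), from the path's first minimum.

I take the height of the step. The computation shows a 38.5 kcal/mol barrier. The blind guess of 41.0 kcal/mol for the barrier lies 2.5 kcal/mol over the calculated value. The barrier is that of one starting conformer.

For the step as a whole I have a 3.8 kcal/mol reaction energy between the minima at either end, with the products still together as one complex.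

Now the saddle point, bond by bond. Wiberg bond orders are those of GFN2-xTB. The acetate carbon shows a bond order of 1.38 for C2-O4 in the transition state and a bond order of 1.49 for C2-O8. The two ring carbons show a bond order of 1.31 for C9-C7. The three bonds that form or break show a bond order of 0.50 for O4-H7, a bond order of 0.40 for O8-C9 and a bond order of 0.32 for C7-H7. By these bond orders C7-H7 is further broken than O8-C9, so the guess that O8-C9 cleavage would be ahead did not hold.

Next come the lengths, and I take the carbon-oxygen bond to C9. The reactant has O8-C9 measuring 1.44 Å in the path's first minimum. The optimised saddle point shows an O8-C9 separation of 1.89 Å. The forecast of 2.10 Å for O8-C9 is 0.21 Å longer than the calculated value.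

I turn to the hydrogen. The reactant has C7-H7 at 1.09 Å at the start of the path. On the product side I find O4-H7 at 0.97 Å at the product end of the path. The transition state has C7-H7 at 1.45 Å in the transition structure and an O4-H7 distance of 1.17 Å at the saddle. The forecast of 1.27 Å for O4-H7 is 0.10 Å longer than the calculated value. The thermal terms come from the uncorrected potential.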